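`c1ccc([N-:6][N+:8]#[CH:9])cc1.C[C:4]#[CH:3]>>C[c:4]1[n:6](-c2ccccc2)[n:8][cH:9][cH:3]1`

`c1ccc([N-:6][N+:8]#[CH:9])cc1.Br[C:4]#[CH:3]>>Br[c:4]1[n:6](-c2ccccc2)[n:8][cH:9][cH:3]1`

The pair shown is made of two reactions of a single class: each time, from left to right as drawn, a 1,3-dipolar cycloaddition of a nitrile imine to an alkyne.

The methyl member and the bromo member start from one and the same nitrile imine, with a phenyl group on N6, the atoms in the order N6, N8, C9, a negative formal charge on N6 and a positive one on N8. The other molecule on the left-hand side of each member is a terminal alkyne whose C3 bears hydrogen and whose C4 bears the varied group. The right-hand side of each member is a single molecule, built on a five-membered ring of C4, N6, N8, C9 and C3, and it carries no formal charges. Two bonds are new on the right-hand side of both members: C9-C3 and N6-C4. The left-hand side holds two triple bonds, C9-N8 and C3-C4; on the right-hand side neither is triple, and each of these pairs of atoms remains bonded within the ring. The one group changed from member to member sits on C4: a methyl group in the methyl member, a bromine atom in the bromo member. On the left-hand side it sits on the alkyne carbon C4, an atom whose bonds change. On the right-hand side it sits on that same atom, now a ring carbon bonded to N6.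

Either member's reaction energy is a difference between the separate, relaxed molecules of the two sides: right-hand side less left-hand side; the four reaction energies are electronic energies, computed for the gas phase; at neither level is a structure relaxed again: reactants and products stand as optimised at B3LYP-D3(BJ)/def2-SVP; lower means more negative or less positive, and a lower member is named only where the two differ by more than 1.0 kcal/mol.

The methyl member's reaction energy at B3LYP/def2-SVP amounts to -99.4 kcal/mol, the bromo member's to -103.2 kcal/mol, so that the bromo member lies 3.8 kcal/mol lower.

At B3LYP-D3(BJ)/def2-SVP the methyl member shows a reaction energy of -106.1 kcal/mol, the bromo member one of -110.4 kcal/mol: a difference of 4.3 kcal/mol, and the bromo member lies lower.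

Run the bromo member's reaction forwards and the methyl member's backwards, on paper: the energy of that exchange is the bromo member's reaction energy less the methyl member's.

From B3LYP/def2-SVP to B3LYP-D3(BJ)/def2-SVP, -6.7 kcal/mol is the shift of the methyl member's reaction energy and -7.2 kcal/mol that of the bromo member's; the difference was -3.8 kcal/mol and becomes -4.3 kcal/mol: a change of 0.5 kcal/mol.

In this class, where 190 pairs of 199 reactions are counted, one reaction energy shifts by 7.4 kcal/mol and a pair's difference by 0.5 kcal/mol (median sizes); in eight pairs out of ten the difference changes by 1.1 kcal/mol at most; a lower member can be named at B3LYP/def2-SVP in 147 pairs: at B3LYP-D3(BJ)/def2-SVP the same member is lower in 132, the other in none, and the call is too close in 15; this pair was itself counted for the class.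

If a further pair from the class is to be judged, no correction is applied: the difference at B3LYP/def2-SVP is taken over at B3LYP-D3(BJ)/def2-SVP, and eight times out of ten that misses by 1.1 kcal/mol or less; in 132 of the 147 ranked pairs the lower member stays the same; single reaction energies are shifted at least twice as much, 7.4 kcal/mol against 0.5 kcal/mol in the median; what is measured is the change of level, not the error of either level.

Held against that rule, this pair's difference changes by 0.5 kcal/mol, within the rule's 1.1 kcal/mol; the bromo member stays the lower member, at B3LYP/def2-SVP and at B3LYP-D3(BJ)/def2-SVP.

How often such an estimate holds was counted on some computed cases of the class; for further cases it may hold less often.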